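The bonds at stake in `C[CH:6]([C:3](=O)O)[CH2:7][O:5]C=O>>C[CH:6]=[CH2:7].O=C[O:5][C:3](=O)O` can be named from the labels: C3-O5 is the new bond, C6-C3 breaks, C7-O5 breaks, and C6-C7 rises to a double bond. In the reactant `C[CH:6]([CH2:7][O:5]C=O)[C:3](=O)O`, C6 carries a methyl group, the carboxyl carbon C3 and the methylene carbon C7, and C7 carries O5, the oxygen that links it to a formyl carbon. The carboxyl carbon C3 therefore leaves C6 and ends up on O5. C6 and C7 remain as the two alkene carbons of propene, `[CH2:7]=[CH:6]C`, and the other product, `O=C[O:5][C:3](=O)O`, has O5 bonded to both the formyl carbon and C3. At the saddle point the reacting atoms C3, O5, C7 and C6 form a ring of four atoms.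

This saddle point and the minima on both sides were optimised at B3LYP-D3(BJ)/def2-SVP in gas phase, and every other level named below is a single point on those structures. Several questions are open. How high is the barrier at the level of the optimisation, and how large is the reaction energy? How far does the dispersion term move the barrier? What does each of the other levels give for the same structures, and what is the shift against the level of the optimisation?

The level is B3LYP-D3(BJ)/def2-SVP in the gas phase and the energies are given in electronic energy, unless something else is named; a barrier is counted from the minimum at the reactant end of the path. For this step the calculation gives a barrier of 73.5 kcal/mol in electronic energy above the minimum at the reactant end of the path at B3LYP-D3(BJ)/def2-SVP in the gas phase. The overall change comes with a reaction energy in electronic energy between the minima at the two ends of the path at B3LYP-D3(BJ)/def2-SVP in the gas phase that comes to 19.9 kcal/mol.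

Next comes a barrier of 74.1 kcal/mol in electronic energy above the minimum at the reactant end of the path at B3LYP/def2-SVP//B3LYP-D3(BJ)/def2-SVP in the gas phase. Its counterpart for the overall change is a reaction energy in electronic energy between the minima at the two ends of the path at B3LYP/def2-SVP//B3LYP-D3(BJ)/def2-SVP in the gas phase that comes to 18.8 kcal/mol. Set side by side, these entries isolate the dispersion term: at B3LYP-D3(BJ)/def2-SVP, in electronic energy, the D3(BJ) dispersion term moves the barrier, counted from the minimum at the reactant end of the path, by 0.6 kcal/mol, which counts as about the same.

Two further levels remain, and they share one basis set. The first of them yields a barrier of 78.3 kcal/mol in electronic energy above the minimum at the reactant end of the path at M06-2X/def2-TZVP//B3LYP-D3(BJ)/def2-SVP in the gas phase. For the overall change it yields a reaction energy in electronic energy between the minima at the two ends of the path at M06-2X/def2-TZVP//B3LYP-D3(BJ)/def2-SVP in the gas phase that comes to 19.5 kcal/mol. The shift in the barrier is then plain: going from B3LYP-D3(BJ)/def2-SVP to M06-2X/def2-TZVP//B3LYP-D3(BJ)/def2-SVP, in electronic energy in the gas phase, raises the barrier, counted from the minimum at the reactant end of the path, by 4.8 kcal/mol.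

The second of them yields a barrier of 76.1 kcal/mol in electronic energy above the minimum at the reactant end of the path at ωB97M-V/def2-TZVP//B3LYP-D3(BJ)/def2-SVP in the gas phase. For the overall change the entry is a reaction energy in electronic energy between the minima at the two ends of the path at ωB97M-V/def2-TZVP//B3LYP-D3(BJ)/def2-SVP in the gas phase that comes to 19.7 kcal/mol. The last shift concerns the barrier again: going from B3LYP-D3(BJ)/def2-SVP to ωB97M-V/def2-TZVP//B3LYP-D3(BJ)/def2-SVP, in electronic energy in the gas phase, raises the barrier, counted from the minimum at the reactant end of the path, by 2.6 kcal/mol.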